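In `N#CC1C[O:5][CH2:9]1>>[H][H].N#C[C@H]1C[O+:5]=[C-:9]1`, H9a-H9b forms, C9-H9a breaks and C9-H9b breaks, with O5-C9 changing its order in the same step. What is called its class here: steps of two public data sets, computed anew, whose bonds form, break and change in order between the same elements and in the same pattern as this one's. The reactant, `N#CC1C[O:5][CH2:9]1`, is a saturated four-membered ring of three carbons and one oxygen, O5, with a cyano group on the ring carbon opposite O5. C9 is one of the two methylene carbons of that ring: it is bonded to O5, to the cyano-bearing carbon, and to H9b and H9a. O5 has two ring neighbours, C9 and the second methylene carbon, which carries no label and keeps its bonds as drawn. The cyano group stands on the ring atom next to C9, and it is drawn alike on both sides of the arrow. Both departing hydrogens sit on the one carbon, so the two breaking bonds share C9, and the new bond joins two atoms that were attached to that same carbon. At the saddle point, three of the four named atoms form a ring, and a bond that changes lies outside it: C9, H9b and H9a make up the ring, and O5-C9 is the bond outside. The products are dihydrogen, `[H][H]`, and `N#C[C@@H]1[C-:9]=[O+:5]C1`. In the second of these, O5-C9 rises to a double bond; O5 now bears a formal positive charge, and C9 bears a formal negative charge and no hydrogen. The ring keeps its four atoms, and the cyano-bearing carbon, drawn with a defined configuration in this product, keeps its hydrogen. Counted from the minimum at the reactant end of the path: electronic energies, gas phase, geometries from B3LYP-D3(BJ)/def2-SVP throughout. The barrier of this step: 95.0 kcal/mol at M06-2X/def2-TZVP; 92.3 kcal/mol at ωB97M-V/def2-TZVP; the move, -2.7 kcal/mol. For that change the class's median is -2.8 kcal/mol over 75 steps computed alike; eight of ten lie between -3.0 kcal/mol and -2.5 kcal/mol; this step lies inside that span. A next step of this class computed alike: its barrier at M06-2X/def2-TZVP plus the class's median, give or take 0.3 kcal/mol, is what to expect at ωB97M-V/def2-TZVP: it held in eight of ten or more of these steps. This step's own sum, 92.2 kcal/mol, misses its barrier at ωB97M-V/def2-TZVP by 0.1 kcal/mol: within the allowance; taken as it is, the barrier at M06-2X/def2-TZVP misses that at ωB97M-V/def2-TZVP by 2.7 kcal/mol; this step is itself among the 75 steps counted.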